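Let us put the structure on the board, `N[CH:3]([CH:9]=O)[CH:1](O)[CH:8]=O`, and begin where the forecaster began. The forecaster thought of a four-carbon chain that would split into two two-carbon fragments through a ring of four reacting atoms. The forecaster mistook such a fragmentation, which really undoes the addition of a single bond across a double bond, for the reverse of joining two double bonds face to face across a four-membered ring. A thermal path of that kind was expected to be orbitally disfavoured, and the forecaster concluded that the barrier should be very large.

What we can read off the drawing is plain. C3 bears the amino group and the aldehyde carbon C9. C1 bears the hydroxy group and the aldehyde carbon C8. In the step `N[CH:3]([CH:9]=O)[CH:1](O)[CH:8]=O>>N/[CH:3]=[CH:1]/O.O=[CH:8][CH:9]=O` the bond C1-C8 breaks, the bond C3-C9 breaks, and a new bond C8-C9 forms. The products are `N/C=C/O` and `O=CC=O`.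

The forecaster then weighed the substituents. It reasoned that the amino and hydroxy groups would act as donors into the emerging double bond, and that the two carbonyl groups would act as acceptors. The forecaster pictured a push-pull transition state, which it thought would soften the barrier somewhat. With no catalyst and no proton shuttle, the barrier was still expected to stay high. The forecaster argued that the polarisation would let the cleavage become uneven. The amino group was thought to be the better donor, so C3-C9 should be the further broken of the two breaking bonds. The forecaster expected C8-C9 to be still long at the saddle point. Since the breaking was expected to be advanced and the new bond still long, the forecaster judged that the transition state would sit about midway between the two ends.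

Now we turn to the geometry of the calculation. We start from C1-C8 at 1.52 Å at the reactant end of the path and C3-C9 at 1.52 Å. At the saddle point the calculation gives C8-C9 at 1.83 Å and C1-C8 at 1.58 Å and C3-C9 at 2.26 Å at the transition state. The new bond ends as C8-C9 at 1.50 Å at the product end of the path. The saddle point carries a single imaginary frequency of 564i cm-1, and within that motion C8-C9 makes up 64% of the stretching of the three forming and breaking bonds in the imaginary mode.

How far has each bond come? A word on the bookkeeping: the charges are IAO charges and the bond orders are of Wiberg's kind, in the IAO basis, at B3LYP-D3(BJ)/def2-SVP. By that count the calculation gives that C3-C9 has made 82% of its change in bond order at the transition state, and that C8-C9 has made 56% of its change in bond order. For the other breaking bond, C1-C8 has made 15% of its change in bond order. As for the sequence, along the path C1-C8 lags behind C3-C9, and along the path C1-C8 lags behind C8-C9. Across all three, the three forming and breaking bonds have made 51% of their change in bond order on average at the transition state. We also note that the path has a single stage.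

Next we ask how high the climb is. The convention for our energies: barriers are counted from the minimum at the reactant end of the path; unless something else is named they are given in electronic energy, in the gas phase, at M06-2X/def2-TZVP//B3LYP-D3(BJ)/def2-SVP. The calculation gives a barrier of 59.3 kcal/mol in electronic energy above the minimum at the reactant end of the path at M06-2X/def2-TZVP//B3LYP-D3(BJ)/def2-SVP in the gas phase. Across the functionals we tried, the same saddle point gives a barrier in electronic energy above the minimum at the reactant end of the path in the gas phase of 55.4 kcal/mol at B3LYP-D3(BJ)/def2-SVP, 59.9 kcal/mol at ωB97M-V/def2-TZVP and 59.3 kcal/mol at M06-2X/def2-TZVP. For the step as a whole the calculation gives a reaction energy of 25.2 kcal/mol in electronic energy between the minima at the two ends of the path at M06-2X/def2-TZVP//B3LYP-D3(BJ)/def2-SVP in the gas phase.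

Let us go through the guesses one at a time. On the height: the blind forecast of 52.0 kcal/mol for the barrier in electronic energy above the minimum at the reactant end of the path at M06-2X/def2-TZVP//B3LYP-D3(BJ)/def2-SVP in the gas phase came out 7.3 kcal/mol too low. On the new bond: the blind forecast of 2.10 Å for C8-C9 at the transition state came out 0.27 Å too long. On the bond next to the amino group: the forecast of 2.30 Å for C3-C9 came out 0.04 Å too long, which counts as a hit. On the place of the saddle point along the path: the blind forecast that the transition state would be central holds: the transition state is central.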